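In `C=CCOC(=C)C`, written with labels as `C[C:9]([O:1][CH2:6][CH:5]=[CH2:4])=[CH2:7]`, the oxygen O1 joins two unsaturated fragments. On one side stands C9, which bears a methyl group and is doubly bonded to the methylene end C7. On the other side stands the methylene carbon C6, which is followed by C5 and the terminal methylene C4. The product `[CH2:6]=[CH:5][CH2:4][CH2:7][C:9](C)=[O:1]` is a methyl ketone with a terminal alkene. The structures show what must happen: C7-C4 forms and O1-C6 breaks. C9-O1 rises to a double bond and C7-C9 drops to a single bond. C6-C5 rises to a double bond and C5-C4 drops to a single bond. The six reacting atoms make up a ring at the transition state, and the shape treated here is the boat.

From the structures one would expect a single passage over one transition state, with no intermediate. The forecaster reasoned that the oxygen lone pair and the growing carbonyl group should support charge separation at the oxygen end. It reasoned that the methyl group on C9 would help to carry the positive character arising there. The forecaster therefore expected the carbon-oxygen bond to change before the carbon-carbon bond. The forecaster judged that the transition state would be central, since the boat should bring the two ends near each other while the new carbon-carbon bond would still be unfinished. For the height, the forecaster argued that the boat should cost extra energy over the chair through eclipsing interactions across the ring, and it guessed a barrier raised accordingly.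

Two conventions are needed for the walk along the path. For the energies, unless something else is named, an energy here is an electronic energy at B3LYP-D3(BJ)/def2-SVP in the gas phase, and a barrier is counted from the minimum at the reactant end of the path. For the bonds, the bond orders are of Wiberg's kind, in the IAO basis.

The place to look at is the top of the path, where both sigma bonds of the ring are partial. The calculation gives that at 40% of the stretch of the path in which the bonds change the electronic energy at B3LYP-D3(BJ)/def2-SVP in the gas phase is 29.9 kcal/mol above the minimum at the reactant end of the path, with C7-C4 at 2.40 Å (bond order 0.30), O1-C6 at 1.94 Å (0.42). As for its position on the path, the transition state lies at 40% of the stretch of the path in which the bonds change. On that position: the blind forecast that the transition state would be central holds: judged by how far the bond changes have come, the transition state is central. At this point O1-C6 is further along than C7-C4 at the transition state. How does each of the two bonds pass its own midpoint? The calculation gives that O1-C6 is half changed at 37% of the stretch of the path in which the bonds change, and that C7-C4 is half changed at 55% of that stretch. On the sequence: the blind forecast that O1-C6 would change before C7-C4 along the path has the numbers leaning in its favour: they put O1-C6 ahead, though not by enough on every measure for a firm call.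

The height of the top is the next question. The calculation gives a barrier of 29.9 kcal/mol in electronic energy above the minimum at the reactant end of the path at B3LYP-D3(BJ)/def2-SVP in the gas phase. A single-point energy on the same geometry gives a barrier of 35.4 kcal/mol in electronic energy above the minimum at the reactant end of the path at ωB97M-V/def2-TZVP//B3LYP-D3(BJ)/def2-SVP in the gas phase. On the height: the blind forecast of 37.0 kcal/mol for the barrier in electronic energy above the minimum at the reactant end of the path at B3LYP-D3(BJ)/def2-SVP in the gas phase came out 7.1 kcal/mol too high.

What remains is the product end, where the ketone and the new carbon chain should be recognisable in the two sigma bonds. The calculation gives that at 100% of the stretch of the path in which the bonds change the electronic energy at B3LYP-D3(BJ)/def2-SVP in the gas phase is -3.4 kcal/mol above the minimum at the reactant end of the path, with C7-C4 at 1.64 Å (bond order 0.93), O1-C6 at 2.46 Å (0.03). On the course of the whole passage: the blind forecast that the path would run in one stage holds: along the path the bonds change in one stage.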